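I start from the drawing: `C[C:8]#[N+:1][C-:2](c1ccc(C#N)cc1)/[CH:10]=[C:5](/C)[CH3:9]>>C/[CH:8]=[N:1]/[C:2](c1ccc(C#N)cc1)=[CH:10]\[C:5](C)=[CH2:9]`. H9-C9 has to break and H9-C8 has to form.

As drawn, from left to right, this step is a [1,6] shift of hydrogen from a methyl group, cis to the dipole on the far carbon of the vinyl group, to the nitrile carbon of a C-vinyl nitrile ylide, giving a 2-azatriene.

Now I read the chain. C9 is a methyl carbon on C5, and C5 also carries a second methyl group. C5 is double-bonded to C10. C10 is joined to C2, and C2 carries N1 and a benzene ring with a cyano group. N1 is triple-bonded to C8, which has a methyl group of its own. H9 travels from one end of this chain to the other. In the drawn product, C9-C5 rises to a double bond, C10-C2 rises to a double bond, C5-C10 drops to a single bond, and N1-C8 drops to a double bond. N1-C2 is drawn single on both sides.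

So I ask. How long are the two bonds to H9 at the saddle point? How far has each come? Does H9 change its charge in transit? Where does the step end?

I begin with the lengths. The two end structures have H9-C9 at 1.11 Å at the reactant end of the path and H9-C8 at 1.11 Å at the product end of the path. The saddle point has 1.42 Å for H9-C8 and 1.31 Å for H9-C9 at the transition state.

Next, progress. By bond order is meant the Wiberg bond order in the IAO basis, by charge the IAO charge, at B3LYP-D3(BJ)/def2-SVP. In the calculation, H9-C8 has covered 43% of the way to its product bond order at the transition state. Likewise, H9-C9 has covered 44% of the way to its product bond order. At the transition state, H9-C9 and H9-C8 are about equally far along. The transition state is central, and the path has a single stage.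

What about the chain between the two ends? I find a bond order of 1.24 for C9-C5 at the transition state, a bond order of 1.26 for C10-C2 and a bond order of 1.53 for C5-C10. The drawn single bond shows a bond order of 1.33 for N1-C2.

Now H9 itself. I put the two points side by side: H9 with a charge of 0.13 e at the reactant end of the path, and H9 with a charge of 0.13 e at the transition state. And the receiving carbon? The calculation has C8 with a charge of 0.00 e at the reactant end of the path, and C8 with a charge of 0.05 e at the transition state.

Now the height. Here the level is ωB97M-V/def2-TZVP//B3LYP-D3(BJ)/def2-SVP in the gas phase, energies are told in electronic energy and a barrier is measured from the reactant at its lowest located minimum, save where something else is named. The climb is a barrier that comes to 14.3 kcal/mol above the reactant at its lowest located minimum, in electronic energy at ωB97M-V/def2-TZVP//B3LYP-D3(BJ)/def2-SVP in the gas phase.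

And with a surrounding medium? At B3LYP-D3(BJ)/def2-SVP, in electronic energy, the SMD (solvation model based on density) continuum model of acetonitrile in place of the gas phase raises the barrier, counted from the reactant at its lowest located minimum, by 1.6 kcal/mol.

Where does the step end? It closes with a reaction energy of -22.4 kcal/mol between the reactant and the product, each at its lowest located minimum, in electronic energy at ωB97M-V/def2-TZVP//B3LYP-D3(BJ)/def2-SVP in the gas phase.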